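In `CS[C:8](=[S:1])[O:7][CH2:2][CH2:4]C=O>>CS[C:8]([SH:1])=[O:7].O=C[CH:4]=[CH2:2]`, which bonds are made and broken, and what stands on each side?

The step drawn here, read from left to right, is a Chugaev elimination.

Take the bonds one at a time. H4-S1 is the new bond: H4 passes from C4 to S1, and H4-C4 is lost. C2-O7 breaks as well. C4-C2 rises to a double bond, O7-C8 rises to a double bond, and C8-S1 drops to a single bond.

On the left stands one molecule. Its C8 carries a methylthio group, the doubly bonded sulfur S1 and the oxygen O7. From O7 a chain runs to the methylene C2 and on to C4, a second methylene, which bears an aldehyde group. On the right stand two molecules. One is a dithiocarbonate: C8 is now a carbonyl carbon with O7 as its oxygen, and S1 is a thiol sulfur. The other is propenal, with C2 as its methylene end and the aldehyde group on C4.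

A reaction energy is the difference between the separate, relaxed molecules of the two sides; the energies are electronic, in the gas phase; both levels are run on one set of geometries, from B3LYP-D3(BJ)/def2-SVP.

At M06-2X/def2-TZVP this step's reaction energy is 11.8 kcal/mol; at ωB97M-V/def2-TZVP it is 10.3 kcal/mol: a shift of -1.5 kcal/mol.

Among the 148 steps counted for this class, the same change of level shifts the reaction energy by -0.8 kcal/mol in the median, by -1.5 kcal/mol to -0.3 kcal/mol in eight of ten; this step is among those counted and lies at the lower end of that span.

For a further step of this class, the reaction energy at ωB97M-V/def2-TZVP is estimated as the one at M06-2X/def2-TZVP less 0.8 kcal/mol, with a margin of 0.7 kcal/mol, as far as that span reaches from the median; such a margin covers the move from one level to the other and says nothing of the error left at the second.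

Worked on this step, 11.8 kcal/mol less 0.8 kcal/mol makes 11.0 kcal/mol; the value computed at ωB97M-V/def2-TZVP is 10.3 kcal/mol; the difference, 0.7 kcal/mol, is inside the margin.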